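`[Au+:4]<-1(<-[P:3](c2ccccc2-c2c(OC)cccc2OC)(C2CCCCC2)C2CCCCC2)<-[C:1](#[C:2]1c1c([NH2:5])ncc2c1-c1ccccc1C2)C`

Next to the metal sit P3, the phosphorus donor, and the alkyne C1-C2, which Au4 holds side-on through both carbons. Here is the step in full: `[Au+:4]<-1(<-[P:3](c2ccccc2-c2c(OC)cccc2OC)(C2CCCCC2)C2CCCCC2)<-[C:1](#[C:2]1c1c([NH2:5])ncc2c1-c1ccccc1C2)C>>[Au:4]([C:2]1=[C:1]([NH2+:5]c2ncc3c(c12)-c1c(C3)cccc1)C)<-[P:3](C1CCCCC1)(c1ccccc1-c1c(OC)cccc1OC)C1CCCCC1`. Behind energies and structures stands OrbMol v2 (a neural network potential). At the start Au4 carries a dimethoxybiphenylyl dicyclohexylphosphine. The step is the closure of a five-membered ring by a neighbouring heteroatom on a gold-bound alkyne.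

On the alkyne, C1 carries a methyl group and C2 carries a fused aromatic ring system with a ring nitrogen. That ring system also bears the amino group N5, the heteroatom in this story. As drawn, C1-N5 forms, and Au4-C1 breaks. On the product side Au4 sits on C2 alone with P3 still attached, C2-C1 is drawn as a double bond, and N5 carries a positive charge inside the fresh ring. The system is a cation with one charge, taken without a counterion.

The drawing leaves some things open, and these are the ones I want answered. How far along is the attack of N5 on C1 at the saddle point, and how much of the hold of Au4 on C1 remains there? Does the alkyne unit already look like an alkene at that stage? When does Au4 settle onto C2 alone, and does the phosphine side of the metal take part at all? And what does the whole thing cost?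

First the attack. At the saddle point C1-N5 is 2.20 Å, in the second minimum 1.51 Å. Then the departure. In the first minimum Au4-C1 is 2.29 Å, at the saddle point 2.69 Å, in the second minimum 2.98 Å. Next the old triple bond. C2-C1 is 1.22 Å in the first minimum, 1.26 Å at the saddle point and 1.34 Å in the second minimum. Now the slide of the metal. At the transition state Au4-C2 is 2.12 Å; it is 2.33 Å in the first minimum and 2.08 Å in the second minimum. The angle Au4-C2-C1 is 73° in the first minimum, 102° in the transition state and 120° in the second minimum. Last the phosphine side. Au4-P3 is 2.32 Å in the first minimum, 2.31 Å at the saddle point and 2.33 Å in the second minimum. At the saddle point the angle P3-Au4-C2 is 178°, in the second minimum 174°.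

On to the energies. OrbMol v2 imitates ωB97M-V/def2-TZVPD; a small network trained at this level on similar steps corrected its electronic energies. The electronic energies hold no zero-point energy. The scale is gas-phase electronic energy, from the starting minimum. The step asks for a climb of 23.0 kcal/mol to the saddle point. One initial conformer lies behind the barrier. The end lies 1.3 kcal/mol above the start. The profile also has a return barrier of 21.7 kcal/mol.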